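Notes for later. What the forecaster could see: the structures, the bonds that change, the level, the medium and what was being asked. What it could not see: any number from the calculation. So start where it started, with the step as drawn: `C/[N+:9]([CH2-:1])=[CH:5]\[C:6](C)=O.C/[CH:7]=[CH:3]/OC(F)(F)F>>C[N:9]1[CH2:1][C@@H:3](OC(F)(F)F)[C@H:7](C)[C@H:5]1[C:6](C)=O`.

As drawn, from left to right, this step is a 1,3-dipolar cycloaddition of an azomethine ylide to an alkene.

Partner A is `[CH2-:1]/[N+:9](C)=[CH:5]/[C:6](C)=O`, which bears C1, C5, C6 and N9, and partner B is `C/[CH:7]=[CH:3]/OC(F)(F)F`, which bears C3 and C7.

Reading the drawing: in partner A, N9 carries a methyl group and stands between the methylene end C1 and C5, and C5 carries an acetyl group whose carbonyl carbon is C6. In partner B, the double bond C7-C3 joins C3, which carries the trifluoromethoxy group, to C7, which carries a methyl group. The two new bonds are C1-C3 and C5-C7, and C7-C3 and C5-N9 each drop to a single bond. The product is a five-membered ring holding one nitrogen.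

Now the forecaster's line of thought. The forecaster reasoned that the acetyl group should pull electron density out of C5. It reasoned that the bare methylene carbon C1 should be the most nucleophilic site of partner A. It expected the oxygen on C3 to push density onto C7, and it thought that C3 should best accept a nucleophile. The forecaster concluded that C1 should reach for C3 while C5 and C7 should make the weaker contact. It expected C1-C3 to be clearly the shorter distance at the saddle point and C5-C7 the longer one. The forecaster thought that the matched polarity of C1 with the oxygen-bearing carbon should lower the barrier, but it reasoned that the lost conjugation in the ylide should keep the barrier up. It expected a central transition state.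

Now the calculation, geometry first. The path runs in one stage, and the saddle point carries a single imaginary frequency of 356i cm-1. The optimised structure has a C1-C3 distance of 2.22 Å at the transition state. The forecast of 2.18 Å for C1-C3 proved 0.04 Å too short, which counts as a hit. For the other new bond, the same structure has a C5-C7 distance of 2.51 Å. The forecast of 2.50 Å for C5-C7 proved 0.01 Å too short, which counts as a hit. In the finished ring the two distances reach a C1-C3 distance of 1.54 Å at the product end of the path and a C5-C7 distance of 1.55 Å.

Next, the energies. What follows is electronic energy at ωB97M-V/def2-TZVP on geometries from B3LYP-D3(BJ)/def2-SVP in the gas phase, with each barrier counted from the separated molecules, wherever nothing else is named. The climb comes out as a barrier of 4.7 kcal/mol at ωB97M-V/def2-TZVP//B3LYP-D3(BJ)/def2-SVP in the gas phase, in electronic energy, above the separated molecules. The blind forecast of 17.0 kcal/mol for the barrier in electronic energy above the separated molecules at ωB97M-V/def2-TZVP//B3LYP-D3(BJ)/def2-SVP in the gas phase proved 12.3 kcal/mol too high. The whole step comes with a -62.8 kcal/mol reaction energy at ωB97M-V/def2-TZVP//B3LYP-D3(BJ)/def2-SVP in the gas phase, in electronic energy, between the separate, relaxed molecules of the two sides.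

Then the frontier orbitals. Partner A has the HOMO of partner A at -5.2 eV at B3LYP-D3(BJ)/def2-SVP and the LUMO of partner A at -1.5 eV at B3LYP-D3(BJ)/def2-SVP. Partner B has the HOMO of partner B at -7.0 eV at B3LYP-D3(BJ)/def2-SVP and the LUMO of partner B at 0.1 eV at B3LYP-D3(BJ)/def2-SVP. The gap from the HOMO of partner A to the LUMO of partner B at B3LYP-D3(BJ)/def2-SVP, 5.3 eV, is smaller than the gap from the HOMO of partner B to the LUMO of partner A at B3LYP-D3(BJ)/def2-SVP, 5.6 eV.

On to charges and bond orders. The charges are IAO charges and the bond orders are of Wiberg's kind, in the IAO basis, at B3LYP-D3(BJ)/def2-SVP. Partner A has given up 0.11 e of charge at the transition state, and partner B has taken up 0.11 e of charge at the transition state.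

How far have the bonds come at the saddle point? Among the bonds already drawn in the partners, the structure has a C7-C3 bond order of 1.56 at the transition state, a C5-C6 bond order of 1.16 and a C1-N9 bond order of 1.36. The new bonds stand at a C1-C3 bond order of 0.34 and a C5-C7 bond order of 0.24. C1-C3 has covered 35% of the way to its product bond order, and C5-C7 has covered 25% of the way to its product bond order. The two forming bonds have made 30% of their change in bond order on average, and the structure has a synchronicity of 0.83 at the transition state. The blind forecast that the transition state would be central does not hold: the saddle point is early.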